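On seeing `FC(F)(F)/[C:4](=[CH:9]/[C:2](c1ccc(Br)cc1)=[O:5])[O:3][SiH3:6]>>FC(F)(F)[C:4](/[CH:9]=[C:2](/c1ccc(Br)cc1)[O:5][SiH3:6])=[O:3]`, the forecaster pictured a cyclic transition state with silicon bound to both oxygens at once. As drawn, from left to right, this step is a 1,5-shift of a silyl group between the two oxygens of a silyl enol ether of a 1,3-dicarbonyl compound. In the drawn reactant, Si6 is bonded to O3, and O3 is bonded to C4, the carbon that bears the trifluoromethyl group. C9 links C4 to C2, which bears the bromophenyl group and the carbonyl oxygen O5. In the drawn product, Si6 is bonded to O5, and O3 is the carbonyl oxygen on C4. As drawn, O5-Si6 forms and O3-Si6 breaks. C4-O3 rises to a double bond and O5-C2 drops to a single bond, while C2-C9 rises to a double bond and C9-C4 drops to a single bond.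

The forecaster reasoned that silicon would tolerate five-coordination readily. This shift should therefore be far easier than the analogous carbon migration. The forecaster thought the trifluoromethyl group would pull electron density from C4. That pull should make O3 a poorer donor to silicon and should weaken the bond that must break. The aryl group on C2 was thought to leave O5 a reasonable nucleophile toward silicon. The forecaster assumed that a silyl group carrying only hydrogens would put nothing in the way. The forecaster argued that each isomer would pay one penalty. The reactant would have the trifluoromethyl group on the enol ether carbon beside an aryl-conjugated ketone, and the product would have a trifluoromethyl ketone beside an aryl-conjugated enol ether. With the two sides so balanced, the transition state was expected to be central. Both silicon-oxygen distances should be stretched beyond a normal single bond, and the breaking one should stay marginally shorter than the forming one. The forecaster concluded with a figure for the barrier and one for each distance.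

The calculation locates a transition state with a single imaginary frequency of 262i cm-1. The path runs in one stage. The height of the path comes next. Barriers are counted from the reactant at its lowest located minimum; unless something else is named they are given in electronic energy, in the gas phase, at ωB97X-D/def2-SVP//B3LYP-D3(BJ)/def2-SVP. For this step the computed profile has a 6.9 kcal/mol barrier in electronic energy above the reactant at its lowest located minimum at ωB97X-D/def2-SVP//B3LYP-D3(BJ)/def2-SVP in the gas phase. The blind forecast of 17.0 kcal/mol for the barrier in electronic energy above the reactant at its lowest located minimum at ωB97X-D/def2-SVP//B3LYP-D3(BJ)/def2-SVP in the gas phase lies 10.1 kcal/mol over the calculated value. Between the two sides of the step stands a reaction energy of 1.2 kcal/mol in electronic energy between the separate, relaxed molecules of the two sides at ωB97X-D/def2-SVP//B3LYP-D3(BJ)/def2-SVP in the gas phase.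

The distances can now be taken up, bond by bond. The bond that must break starts with O3-Si6 at 1.72 Å at the reactant end of the path, and the optimised structure has O3-Si6 at 1.91 Å at the transition state. The forecast of 2.00 Å for O3-Si6 is 0.09 Å longer than the calculated value and counts as a hit. On the arriving side, the same structure shows O5-Si6 at 1.91 Å. As to this forming bond, the forecast of 2.05 Å for O5-Si6 is 0.14 Å longer than the calculated value and counts as a hit. The path ends with O5-Si6 at 1.72 Å at the product end of the path.

Attention now passes from distances to bonding. By bond order is meant the Wiberg bond order in the IAO basis, by charge the IAO charge, at B3LYP-D3(BJ)/def2-SVP. The two contacts to silicon show an O5-Si6 bond order of 0.46 at the transition state and an O3-Si6 bond order of 0.46. Along the carbon chain, the transition state has a C2-C9 bond order of 1.27 and a C9-C4 bond order of 1.42. Its two carbon-oxygen bonds show a C4-O3 bond order of 1.38 and an O5-C2 bond order of 1.40. The migrating atom appears as Si6 with a charge of 0.87 e at the reactant end of the path and as Si6 with a charge of 0.85 e at the transition state. For the oxygen that gives up the silyl group, the pair is O3 with a charge of -0.51 e at the reactant end of the path and O3 with a charge of -0.45 e at the transition state. For the oxygen that receives it, the pair is O5 with a charge of -0.44 e at the reactant end of the path and O5 with a charge of -0.46 e at the transition state.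

The position of the transition state along the path remains. O5-Si6 has made 61% of its change in bond order, and O3-Si6 has made 39% of its change in bond order. The two forming and breaking bonds have made 50% of their change in bond order on average. In the motion across the saddle, of the stretching of the two forming and breaking bonds in the imaginary mode, O5-Si6 makes up 50%, and of the stretching of the two forming and breaking bonds in the imaginary mode, O3-Si6 makes up 50%. The blind forecast that the transition state would be central holds: the transition state is central.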